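A: The forecaster saw the drawn reaction `C[C@@H:6]([C:1](=O)[O:9]O)[NH2:3]>>C[C@@H:6]([O:9]O)[C:1](=O)[NH2:3]`, the bonds that change, the level and the medium. Every number of the calculation stayed hidden from it.

B: Read me the drawing.

A: C1 is the carbonyl carbon, and on the left it carries O9, the inner oxygen of the peroxy group. Its neighbour C6 carries a methyl group, a hydrogen and the amino nitrogen N3. On the right N3 is bonded to C1, and O9 is bonded to C6.

B: Which bonds change?

A: C1-N3 forms and C6-O9 forms, while C1-O9 breaks and C6-N3 breaks. At the transition state the reacting atoms form a ring of four atoms.

B: What did the forecaster make of that?

A: It reasoned that the amino group and O9 would trade places across the bond between the two carbons, with both groups bridging it at once. The forecaster argued that neither group could form its new bond until its old one had stretched. The bridging geometry should also distort the angles at both carbons. The forecaster concluded that these demands would make the climb costly.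

B: Did the groups themselves alter that estimate?

A: The forecaster judged that nitrogen arriving at the carbonyl carbon would be the easier half of the exchange. It expected the harder half at C6, where a weakly nucleophilic oxygen would have to arrive as the nitrogen left a saturated carbon.

B: And the look of the saddle point?

A: The forecaster reasoned that the product should lie below the reactant, with an amide carbonyl replacing a peroxy carbonyl. That should pull the transition state somewhat toward the reactant side. The symmetric bridging should still keep it central overall. O9 was expected to stand about midway between C1 and C6, with the breaking C1-O9 bond a little shorter than the forming C6-O9 bond.

B: How high is the climb?

A: For the energies, barriers are counted from the minimum at the reactant end of the path; unless something else is named they are given in electronic energy, in the gas phase, at ωB97M-V/def2-TZVP//B3LYP-D3(BJ)/def2-SVP. The calculation gives a barrier of 84.0 kcal/mol in electronic energy above the minimum at the reactant end of the path at ωB97M-V/def2-TZVP//B3LYP-D3(BJ)/def2-SVP in the gas phase. The blind forecast of 52.0 kcal/mol for the barrier in electronic energy above the minimum at the reactant end of the path at ωB97M-V/def2-TZVP//B3LYP-D3(BJ)/def2-SVP in the gas phase came out 32.0 kcal/mol too low.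

B: And between the two ends of the path?

A: The step carries a -6.2 kcal/mol reaction energy in electronic energy between the minima at the two ends of the path at ωB97M-V/def2-TZVP//B3LYP-D3(BJ)/def2-SVP in the gas phase.

B: Where does O9 stand in the optimised structure? Begin with the bond that forms.

A: The product has C6-O9 at 1.42 Å at the product end of the path, and the saddle point has C6-O9 at 2.29 Å at the transition state. The forecast of 2.02 Å for C6-O9 came out 0.27 Å too short.

B: Now the bond that O9 gives up.

A: The reactant has C1-O9 at 1.36 Å at the reactant end of the path, and the saddle point has C1-O9 at 1.58 Å at the transition state. The forecast of 1.92 Å for C1-O9 came out 0.34 Å too long. Side by side, C6-O9 at the transition state, 2.29 Å, is longer than C1-O9, 1.58 Å.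

B: What about the nitrogen?

A: The reactant has C6-N3 at 1.48 Å at the reactant end of the path, and the saddle point has C6-N3 at 2.28 Å at the transition state. On the carbonyl side the saddle point shows C1-N3 at 1.45 Å, and the product shows C1-N3 at 1.36 Å at the product end of the path.

B: Which bonds carry the motion across the saddle point?

A: The structure has a single imaginary frequency of 301i cm-1. Of the stretching of the four forming and breaking bonds in the imaginary mode, C6-N3 makes up 43%. For the carbon-oxygen bond at C1, of the stretching of the four forming and breaking bonds in the imaginary mode, C1-O9 makes up 31%.

B: What do the bonds look like electronically?

A: For these quantities, bond orders are Wiberg bond orders in the IAO basis and charges are IAO charges, at B3LYP-D3(BJ)/def2-SVP. The saddle point carries a C1-N3 bond order of 0.92 at the transition state and a C6-O9 bond order of 0.18. On the breaking side it carries a C1-O9 bond order of 0.62 and a C6-N3 bond order of 0.29.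

B: And the charges on the two atoms that take up a new partner at the far end?

A: The reactant has O9 with a charge of -0.17 e at the reactant end of the path, and the saddle point has O9 with a charge of -0.29 e at the transition state. Likewise the reactant has C6 with a charge of -0.05 e at the reactant end of the path, and the saddle point has C6 with a charge of 0.12 e at the transition state.

B: How does the change run along the path?

A: Along the path the bonds change in one stage. Along the path C6-O9 lags behind C1-N3. The calculation also assigns a synchronicity of 0.72 at the transition state.

B: How far has each bond come at the saddle point?

A: C1-N3 has made 74% of its change in bond order at the transition state, and C6-O9 has made 16% of its change in bond order. On the breaking side, C1-O9 has made 43% of its change in bond order, and C6-N3 has made 72% of its change in bond order.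

B: And the position of the transition state as a whole?

A: The four forming and breaking bonds have made 51% of their change in bond order on average. The blind forecast that the transition state would be central holds: the transition state is central.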